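The bonds to make and break can be read straight off `[N-:7]=[N+:6]=[O:5].COB(OC)/[CH:2]=[CH:1]/C>>COB(OC)[C@@H:2]1[O:5][N:6]=[N:7][C@H:1]1C`. Two bonds form: O5-C2 joins the oxygen end of the nitrous oxide to the carbon that carries boron, and N7-C1 joins the terminal nitrogen to the carbon that carries the methyl group. O5-N6 drops to a single bond, and C2-C1 drops to a single bond. The product is a five-membered ring running through C2, O5, N6, N7 and C1, with the dimethoxyboryl group still on C2.

As drawn, from left to right, this step is a 1,3-dipolar cycloaddition of nitrous oxide to an alkene.

The saddle point and the minima on both sides were optimised at B3LYP-D3(BJ)/def2-SVP, and at the saddle point the reacting atoms form a ring of five atoms. Every other level here is a single point on those geometries. When I plan a reaction, I want to see the level written beside each barrier. How high is this saddle point, what does the step release or cost overall, and how far do those two numbers differ from level to level?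

For the energies, unless something else is named, barriers are counted from the separated molecules and given in electronic energy, in the gas phase, at B3LYP-D3(BJ)/def2-SVP. The geometry's own level puts the step at a 21.7 kcal/mol barrier in electronic energy above the separated molecules at B3LYP-D3(BJ)/def2-SVP in the gas phase. For the overall change, the calculation has a -5.7 kcal/mol reaction energy in electronic energy between the separate, relaxed molecules of the two sides at B3LYP-D3(BJ)/def2-SVP in the gas phase.

Now take B3LYP/6-31G(d), with its own functional and basis set. The saddle point stands at a 25.0 kcal/mol barrier in electronic energy above the separated molecules at B3LYP/6-31G(d)//B3LYP-D3(BJ)/def2-SVP in the gas phase. The two sides of the reaction are separated by a -5.3 kcal/mol reaction energy in electronic energy between the separate, relaxed molecules of the two sides at B3LYP/6-31G(d)//B3LYP-D3(BJ)/def2-SVP in the gas phase. Going from B3LYP-D3(BJ)/def2-SVP to B3LYP/6-31G(d)//B3LYP-D3(BJ)/def2-SVP, in electronic energy in the gas phase, raises the barrier, counted from the separated molecules, by 3.3 kcal/mol.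

The same basis set stays for the next single point, B3LYP-D3(BJ)/6-31G(d). Here the step comes out with a 19.5 kcal/mol barrier in electronic energy above the separated molecules at B3LYP-D3(BJ)/6-31G(d)//B3LYP-D3(BJ)/def2-SVP in the gas phase. Its overall change is a -10.0 kcal/mol reaction energy in electronic energy between the separate, relaxed molecules of the two sides at B3LYP-D3(BJ)/6-31G(d)//B3LYP-D3(BJ)/def2-SVP in the gas phase. Going from B3LYP-D3(BJ)/def2-SVP to B3LYP-D3(BJ)/6-31G(d)//B3LYP-D3(BJ)/def2-SVP, in electronic energy in the gas phase, lowers the barrier, counted from the separated molecules, by 2.2 kcal/mol.

The remaining single point changes both functional and basis set. What is the height of the saddle point there? The answer is a 30.4 kcal/mol barrier in electronic energy above the separated molecules at ωB97X-D/def2-TZVP//B3LYP-D3(BJ)/def2-SVP in the gas phase. And the overall change? That entry is a -5.1 kcal/mol reaction energy in electronic energy between the separate, relaxed molecules of the two sides at ωB97X-D/def2-TZVP//B3LYP-D3(BJ)/def2-SVP in the gas phase. Going from B3LYP-D3(BJ)/def2-SVP to ωB97X-D/def2-TZVP//B3LYP-D3(BJ)/def2-SVP, in electronic energy in the gas phase, raises the barrier, counted from the separated molecules, by 8.7 kcal/mol.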